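Notes to self on this one. Start at the reactant end of the path, where every bond still stands as drawn: `C[C@:8]12C[C@@H]([N+](=O)[O-])[C@H:5]([N:4]=[N:6]1)[N:1]=[N:3]2>>C[C:8]1=[N:6][N:4]=[CH:5][C@H]([N+](=O)[O-])C1.[N:1]#[N:3]`. As drawn, from left to right, this step is a retro-Diels-Alder loss of dinitrogen from the bicyclic adduct of an azine and an alkene.

The molecule on the left is built on two bridgehead carbons, C8 and C5, linked by three bridges of two atoms each. One bridge is N6 and N4, joined by a double bond, with N6 on C8 and N4 on C5. The second bridge is N3 and N1, also joined by a double bond, with N3 on C8 and N1 on C5. The third bridge is all carbon: a methylene carbon on C8, then a carbon with a nitro group and one hydrogen, and that carbon is bonded to C5. Any two bridges, with the two bridgeheads, close a six-membered ring.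

Now the groups at the reacting atoms. C8 carries no hydrogen: its four neighbours are N6, N3, the methylene carbon and a methyl group. C5 carries one hydrogen, and its other neighbours are N4, N1 and the nitro-bearing carbon. So the two bridgeheads differ as drawn: a methyl group on C8, a hydrogen on C5, a nitro group on the carbon next to C5, and a methylene carbon next to C8. The formal charges stand in the nitro group alone, plus on its nitrogen and minus on one oxygen, and the molecule is neutral.

Then the change. Two bonds break, C8-N3 and N1-C5. That releases N1 and N3 as dinitrogen, the small molecule on the right, and N3-N1 rises to a triple bond. In the part left behind, C8-N6 rises to a double bond, C5-N4 rises to a double bond, and N4-N6 drops to a single bond. Every bond of the products joins atoms already bonded in the reactant. The product ring is six-membered: C8, N6, N4, C5, the nitro-bearing carbon and the methylene carbon. C8 keeps its methyl group, C5 keeps its hydrogen, and the carbon bridge is drawn alike on both sides.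

Energies are electronic, at B3LYP-D3(BJ)/def2-SVP in the gas phase, counted from the minimum at the reactant end of the path; how far a bond has come means the share made of its change in Wiberg bond order between the path's two ends. 8.3 kcal/mol up to the saddle point, -37.6 kcal/mol from end to end of the path. The saddle point has C8-N3 at 1.80 Å (bond order 0.56) and N1-C5 at 1.80 Å (bond order 0.58). There the two breaking bonds have come 40% of their way on the mean; in its class, 376 steps computed alike, the median is 39% and eight of ten lie between 36% and 42%: this step lies inside that span. Up to a reaction energy of -35.3 kcal/mol, their median, these steps make up the more downhill half, with saddle points at a median of 38%; the other half at 39%: within a point of each other: in this class the two halves do not part; this step is of the more downhill half. Beside two other classes computed alike, from the most downhill on, each with its median reaction energy and the median of how far the bonds have come at its saddle points: this step's class, 376 steps: -35.3 kcal/mol, 39%; a ring closure of an alpha-diazoimine to a 1,2,3-triazole, 88 steps: -20.4 kcal/mol, 20%; a retro-hetero-Diels-Alder loss of sulfur dioxide from a sultine to a diene, 276 steps: +7.3 kcal/mol, 55%. A next step of this step's class has 3 points to allow for around the class's median: eight of ten or more of its steps keep within that.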